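The reactant `C/[C:7](=[S+:8]\[O-:3])C1OCCO1` carries a methyl group and a dioxolane ring on C7, the carbon doubly bonded to S8, and S8 in turn bears O3. Its partner is a monosubstituted alkene, either `[CH2:1]=[CH:2]C` or `[CH2:1]=[CH:2]C(F)(F)F`, and the two reactions differ only in the group on C2: methyl in the one, trifluoromethyl in the other. That group stands directly on an atom that gains a bond. C7-C2 forms and O3-C1 forms, so a ring of five atoms closes through C7, S8, O3, C1 and C2.

From the structures one would expect the sulfur partner to have a high-lying filled orbital with strong amplitude on C7. Such an orbital should match an electron-poor alkene best. The forecaster reasoned that a methyl group would raise the alkene orbitals slightly. A trifluoromethyl group should pull electron density from the double bond and lower its empty orbital. That should narrow the gap to the filled orbital and strengthen the interaction as C7-C2 and O3-C1 begin to form. The forecaster judged that this electronic gain would outweigh some extra repulsion from the trifluoromethyl group. The forecaster expected the trifluoromethyl member to have the lower barrier and guessed the size of the gap.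

Energies are given in electronic energy at ωB97M-V/def2-TZVP//B3LYP-D3(BJ)/def2-SVP in the gas phase, unless something else is named, and a barrier is counted from the separated molecules. On the order of the two members, the blind forecast that the trifluoromethyl member would have the lower barrier holds: the barrier in electronic energy above the separated molecules at ωB97M-V/def2-TZVP//B3LYP-D3(BJ)/def2-SVP in the gas phase for the methyl member, 24.5 kcal/mol, is higher than that for the trifluoromethyl member, 22.7 kcal/mol. The blind forecast of 2.0 kcal/mol for the gap by which the trifluoromethyl member would lie below the other, both barriers taken in electronic energy above the separated molecules at ωB97M-V/def2-TZVP//B3LYP-D3(BJ)/def2-SVP in the gas phase, came out 0.2 kcal/mol too large, which counts as a hit. In the calculation, the barrier in electronic energy above the separated molecules at ωB97M-V/def2-TZVP//B3LYP-D3(BJ)/def2-SVP in the gas phase of the trifluoromethyl member lies 1.8 kcal/mol below that of the methyl member.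

Each member's transition state comes next, both with a ring of five reacting atoms and an endo shape. The charges are IAO charges and the bond orders are of Wiberg's kind, in the IAO basis, at B3LYP-D3(BJ)/def2-SVP. The change was made on C2, one end of the forming bond C7-C2. At that atom, the charge on C2 at the transition state of the methyl member, -0.15 e, is more positive than that at the transition state of the trifluoromethyl member, -0.25 e. The other forming bond, O3-C1, has two ends of its own. At its alkene end, the charge on C1 at the transition state of the trifluoromethyl member, -0.17 e, is more positive than that at the transition state of the methyl member, -0.20 e. At its oxygen end, the charge on O3 at the transition state of the trifluoromethyl member, -0.67 e, is more positive than that at the transition state of the methyl member, -0.70 e. How far the two forming bonds have come, and how evenly, is the next question. The two members are about the same in the mean share of their change in bond order that the two forming bonds have made, the charge on C7 and the synchronicity, all at the transition state. At the transition state of the trifluoromethyl member, O3-C1 and C7-C2 are about equally far along. The transition state is early in both members. For the step as a whole, the reaction energy in electronic energy between the separate, relaxed molecules of the two sides at ωB97M-V/def2-TZVP//B3LYP-D3(BJ)/def2-SVP in the gas phase for the trifluoromethyl member, -33.5 kcal/mol, is higher than that for the methyl member, -35.1 kcal/mol. For a second view of the barriers, the barrier in electronic energy above the separated molecules at B3LYP-D3(BJ)/def2-SVP in the gas phase for the trifluoromethyl member, 10.8 kcal/mol, is lower than that for the methyl member, 13.4 kcal/mol.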